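`N#Cc1ccc([S@:3](=O)[O:8][CH2:4][C:1]#[CH:9])cc1`

C9-S3 has to form and C4-O8 has to break in `N#Cc1ccc([S@:3](=O)[O:8][CH2:4][C:1]#[CH:9])cc1>>N#Cc1ccc([S@@:3](=O)([CH:9]=[C:1]=[CH2:4])=[O:8])cc1`. The step drawn here, read from left to right, is a [2,3] rearrangement of a propargyl sulfinate to an allenyl sulfone.

I read the left side first. S3 carries the ring with the cyano group, one oxygen drawn double, and O8. O8 is bonded to C4, a methylene carbon. C4 is bonded to C1, and C1 has a triple bond to C9, the terminal carbon.

Now the right side. S3 is bonded to the same ring, to C9 and to two oxygens drawn double. C9, C1 and C4 make up the allene, with C1 in the middle. C1-C4 rises to a double bond. O8-S3 rises to a double bond. C9-C1 drops to a double bond. At the saddle point the reacting atoms form a ring of five atoms.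

I take the saddle point and the minima on both sides as optimised at B3LYP-D3(BJ)/def2-SVP in the gas phase. Every other level is a single point on those structures. How high is the barrier at the level of the optimisation? What does each other level give for this same saddle point? What reaction energy goes with each level?

I need an energy now. Barriers are counted from the reactant at its lowest located minimum; unless something else is named they are given in electronic energy, in the gas phase, at B3LYP-D3(BJ)/def2-SVP. The calculation gives the step a 33.1 kcal/mol barrier in electronic energy above the reactant at its lowest located minimum at B3LYP-D3(BJ)/def2-SVP in the gas phase.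

I commit to one order and keep it: one functional after another, one basis set after another. The first single point brings a 32.4 kcal/mol barrier in electronic energy above the reactant at its lowest located minimum at B3LYP/6-31G(d)//B3LYP-D3(BJ)/def2-SVP in the gas phase. The second brings a 35.6 kcal/mol barrier in electronic energy above the reactant at its lowest located minimum at B3LYP/def2-SVP//B3LYP-D3(BJ)/def2-SVP in the gas phase. Keeping the dispersion term and changing the basis set, I reach a 26.9 kcal/mol barrier in electronic energy above the reactant at its lowest located minimum at B3LYP-D3(BJ)/def2-TZVP//B3LYP-D3(BJ)/def2-SVP in the gas phase. Changing the functional, I arrive at a 31.1 kcal/mol barrier in electronic energy above the reactant at its lowest located minimum at M06-2X/def2-TZVP//B3LYP-D3(BJ)/def2-SVP in the gas phase. The final functional on my list brings a 34.5 kcal/mol barrier in electronic energy above the reactant at its lowest located minimum at ωB97X-D/def2-SVP//B3LYP-D3(BJ)/def2-SVP in the gas phase.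

Now the two ends of the path, in the same order. I begin with a reaction energy in electronic energy between the separate, relaxed molecules of the two sides at B3LYP-D3(BJ)/def2-SVP in the gas phase that comes to -1.5 kcal/mol. Then I note a reaction energy in electronic energy between the separate, relaxed molecules of the two sides at B3LYP/6-31G(d)//B3LYP-D3(BJ)/def2-SVP in the gas phase that comes to -5.0 kcal/mol. The next single point has a reaction energy in electronic energy between the separate, relaxed molecules of the two sides at B3LYP/def2-SVP//B3LYP-D3(BJ)/def2-SVP in the gas phase that comes to 0.4 kcal/mol. I write down a reaction energy in electronic energy between the separate, relaxed molecules of the two sides at B3LYP-D3(BJ)/def2-TZVP//B3LYP-D3(BJ)/def2-SVP in the gas phase that comes to -15.8 kcal/mol. For the next functional I have a reaction energy in electronic energy between the separate, relaxed molecules of the two sides at M06-2X/def2-TZVP//B3LYP-D3(BJ)/def2-SVP in the gas phase that comes to -11.1 kcal/mol. I close this list with a reaction energy in electronic energy between the separate, relaxed molecules of the two sides at ωB97X-D/def2-SVP//B3LYP-D3(BJ)/def2-SVP in the gas phase that comes to -2.5 kcal/mol.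

Next I set each level against the level of the optimisation, barrier by barrier. I start at the top of my list: in electronic energy in the gas phase, the change from B3LYP-D3(BJ)/def2-SVP to B3LYP/6-31G(d)//B3LYP-D3(BJ)/def2-SVP moves the barrier, counted from the reactant at its lowest located minimum, by 0.7 kcal/mol, which counts as about the same. The dispersion term gets its own line at this point: at B3LYP-D3(BJ)/def2-SVP, in electronic energy, the D3(BJ) dispersion term lowers the barrier, counted from the reactant at its lowest located minimum, by 2.5 kcal/mol. Now the basis set: in electronic energy in the gas phase, the change from B3LYP-D3(BJ)/def2-SVP to B3LYP-D3(BJ)/def2-TZVP//B3LYP-D3(BJ)/def2-SVP lowers the barrier, counted from the reactant at its lowest located minimum, by 6.2 kcal/mol. I turn to the next functional: in electronic energy in the gas phase, the change from B3LYP-D3(BJ)/def2-SVP to M06-2X/def2-TZVP//B3LYP-D3(BJ)/def2-SVP lowers the barrier, counted from the reactant at its lowest located minimum, by 2.0 kcal/mol. One level remains: in electronic energy in the gas phase, the change from B3LYP-D3(BJ)/def2-SVP to ωB97X-D/def2-SVP//B3LYP-D3(BJ)/def2-SVP raises the barrier, counted from the reactant at its lowest located minimum, by 1.4 kcal/mol.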